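I read the drawing: `O=S(=O)(N1CC2(SCCS2)C[CH:9]1)c1ccc(OC)cc1.[CH2:8]=[CH:2]C#N>>C1N(S(c2ccc(cc2)OC)(=O)=O)[C@@H:9]([CH2:8][CH:2]C#N)CC21SCCS2`. C9 bears one hydrogen and the unpaired electron. It sits next to the ring nitrogen. That nitrogen carries the sulfonyl group, and the sulfonyl group carries the methoxy-substituted benzene ring. A methylene separates C9 from the carbon with the two sulfur atoms. In the acrylonitrile, C8 is the bare methylene end and C2 bears the cyano group.

What has to change? C9-C8 forms. C8-C2 falls to a single bond. In the product the unpaired electron sits on C2. The drawing shows an attack of a carbon radical on an alkene with an acceptor group.

The forecaster judged the radical at C9 to be electron-rich and the alkene electron-poor. The forecaster expected a strongly exothermic step because a carbon-carbon sigma bond would replace a pi bond. It concluded that this polar match and that energy release would give an early transition state with a long forming bond. The forecaster argued that the contacts between the two partners would be lost and would add to the barrier. It thought the entropy penalty should be modest because the partners would be associated.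

I go to the transition state and commit to the bonds there. The calculation returns C9-C8 at 2.26 Å at the transition state, beside C8-C2 measuring 1.36 Å in the transition structure. The guess of 2.30 Å for C9-C8 came out 0.04 Å too long. The alkene bond elsewhere gives C8-C2 of length 1.33 Å at the start of the path and C8-C2 at 1.49 Å at the path's end. I also note C9-C8 of length 1.54 Å at the path's product end.

Now the height of the step: the zero is the complex of both partners, in gas-phase free energy (1 atm, 298 K, low modes treated after Grimme). A neural network potential named OrbMol v2 provided both energies and geometries. This step comes with a barrier of 9.2 kcal/mol. The blind forecast of 9.0 kcal/mol for the barrier came out 0.2 kcal/mol too low. What about the product side? The computation yields a -18.4 kcal/mol reaction energy between the minima at either end. The start is one located arrangement of the partners, in one conformer, which need not be the lowest. The potential stands in for ωB97M-V/def2-TZVPD.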